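In `O=c1o[cH:2][c:9](-c2ccccc2)[cH:4][cH:1]1.Cl[C:7]#[CH:8]>>O=C1O[C@H:2]2[C:9](c3ccccc3)=[CH:4][C@@H:1]1[C:7](Cl)=[CH:8]2`, the bonds to be made are C1-C7 and C2-C8. As drawn, from left to right, this step is a Diels-Alder reaction of a 2-pyrone with an alkyne.

Two molecules stand on the reactant side. The pyrone is a six-membered ring of five carbons and one oxygen. Its carbonyl carbon stands between the ring oxygen and C1, and the other ring atoms run from that oxygen through C2, C9 and C4 to C1. Written with localised bonds, the ring has double bonds at C1-C4 and C9-C2 and a single bond at C4-C9. C1, C2 and C4 each carry one hydrogen, and C9 carries a phenyl group. The alkyne has two carbons, C7 and C8, joined by a triple bond, with chlorine on C7 and hydrogen on C8.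

As drawn, C7, the chlorine-bearing carbon, bonds to C1, the ring carbon next to the carbonyl carbon. C8, the hydrogen-bearing carbon, bonds to C2, the ring carbon next to the ring oxygen and to the phenyl-bearing C9.

The product side holds one bicyclic molecule. C1 and C2 are its bridgeheads, linked by three bridges of two atoms each: the carbonyl carbon with the ring oxygen, C4 with C9, and C7 with C8. C4-C9 rises to a double bond, while C1-C4 and C9-C2 each drop to a single bond. C7-C8, a triple bond in the alkyne, is a double bond in the product. The drawing shows no bond gone outright. C1 and C2 each carry four single bonds in the product.

By reaction energy is meant the difference between the separate, relaxed molecules of the two sides; both levels are run on one set of geometries, from B3LYP-D3(BJ)/def2-SVP; all energies are electronic energies in the gas phase. This step's reaction energy reads -42.2 kcal/mol at M06-2X/def2-TZVP and -47.5 kcal/mol at ωB97M-V/def2-TZVP: a shift of -5.3 kcal/mol. In this class, with 389 steps counted, the shift has a median of -4.9 kcal/mol, eight of ten from -5.9 kcal/mol to -4.3 kcal/mol; among those counted, this step lies inside that span. Given a further step of the class, the estimate of the reaction energy at ωB97M-V/def2-TZVP is the value at M06-2X/def2-TZVP less 4.9 kcal/mol, give or take 1.0 kcal/mol, that span's farthest reach from its median; such a margin covers the move from one level to the other and says nothing of the error left at the second. Worked on this step, -42.2 kcal/mol less 4.9 kcal/mol makes -47.1 kcal/mol, where ωB97M-V/def2-TZVP gives -47.5 kcal/mol; the difference, 0.4 kcal/mol, is inside the margin.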